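`C[c:6]1[n:1][n:9][n:7](-c2ccc(-c3ccco3)cc2)[n:2]1`

A methyl group sits on C6 and a phenyl ring bearing a furyl group sits on N7 in `C[c:6]1[n:1][n:9][n:7](-c2ccc(-c3ccco3)cc2)[n:2]1>>C[C:6]#[N+:2][N-:7]c1ccc(-c2ccco2)cc1.[N:1]#[N:9]`. The tetrazole as drawn is a five-membered ring. The step drawn here, read from left to right, is a loss of dinitrogen from a 2,5-disubstituted tetrazole to a nitrile imine. C6-N1 and N7-N9 break, N2 stays bonded to C6 and N7, and N1 and N9 stay bonded to each other as they leave as dinitrogen.

From these structures one would expect a delocalised ring to give way to a high-energy dipole and a very stable small molecule. The forecaster reasoned that the energy should keep climbing until the dinitrogen was essentially free. The forecaster concluded that the transition state would be late, with both breaking bonds stretched and the central unit bending toward linearity. The forecaster thought N7-N9 weak as a nitrogen-nitrogen single bond, and it reasoned that the aryl group on N7 would delocalise the lone pair density developing there. C6-N1 was thought to be reinforced by the ring pi system, and it would loosen only once the other side had begun to detach. The forecaster concluded that N7-N9 would lead and C6-N1 would follow, in one concerted event with a single transition state and no intermediate. The forecaster reasoned that the climb would cost the ring its delocalised stabilisation, and that conjugation at N7 would repay only a modest part of it.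

The level is B3LYP-D3(BJ)/def2-SVP in the gas phase and the energies are given in electronic energy, unless something else is named; a barrier is counted from the minimum at the reactant end of the path. Bond orders are Wiberg bond orders in the IAO basis and charges are IAO charges. The two breaking bonds C6-N1 and N7-N9 are the ones to look at on the climb, where at 51% of the stretch of the path in which the bonds change the electronic energy at B3LYP-D3(BJ)/def2-SVP in the gas phase is 37.1 kcal/mol above the minimum at the reactant end of the path, with C6-N1 at 1.61 Å (bond order 0.77), N7-N9 at 2.14 Å (0.40). Where does the transition state lie? The transition state lies at 60% of the stretch of the path in which the bonds change. The blind forecast that the transition state would be late holds: judged by how far the bond changes have come at the transition state, 68% on average (under 40% early, over 60% late), the transition state is late; the per cent of the stretch says where it lies on the way, which is another measure. The climb to this saddle point comes out as a 46.9 kcal/mol barrier in electronic energy above the minimum at the reactant end of the path at ωB97M-V/def2-TZVP//B3LYP-D3(BJ)/def2-SVP in the gas phase, beside a 39.0 kcal/mol barrier in electronic energy above the minimum at the reactant end of the path at B3LYP-D3(BJ)/def2-SVP in the gas phase. The blind forecast of 39.0 kcal/mol for the barrier in electronic energy above the minimum at the reactant end of the path at B3LYP-D3(BJ)/def2-SVP in the gas phase came out exactly right, which counts as a hit.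

Do C6-N1 and N7-N9 change together or one after the other? The blind forecast that N7-N9 would change before C6-N1 along the path holds: along the path C6-N1 lags behind N7-N9. N7-N9 is half changed at 31% of the stretch of the path in which the bonds change, and C6-N1 is half changed at 55% of that stretch. For the form of the whole change, the blind forecast that the path would run in one stage holds: along the path the bonds change in one stage.

Beyond the saddle point, C6-N1 and N7-N9 are again the bonds to look at, and at 99% of the stretch of the path in which the bonds change the electronic energy at B3LYP-D3(BJ)/def2-SVP in the gas phase is 26.3 kcal/mol above the minimum at the reactant end of the path, with C6-N1 at 2.44 Å (bond order 0.07), N7-N9 at 2.50 Å (0.07). At 99% of that stretch the path is not yet at its end: the energy there lies 7.9 kcal/mol above the minimum at the product end of the path. The calculation gives a reaction energy in electronic energy between the minima at the two ends of the path at B3LYP-D3(BJ)/def2-SVP in the gas phase that comes to 18.4 kcal/mol.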